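Notes to self, starting from the groups at the reacting atoms as drawn: `CC(C)(C)[N+:4](=[CH2:7])[O-:8].CS[C:1]#[CH:2]>>CS[C:1]1=[CH:2][CH2:7][N:4](C(C)(C)C)[O:8]1`. As drawn, from left to right, this step is a 1,3-dipolar cycloaddition of a nitrone to an alkyne.

On the nitrone, `[CH2:7]=[N+:4]([O-:8])C(C)(C)C`, N4 carries a tert-butyl group and a formal positive charge. N4 has two other neighbours: O8, which carries the formal negative charge and nothing else, and C7, a methylene end with two hydrogens. C7-N4 is drawn as a double bond and N4-O8 as a single bond. The reacting stretch of this molecule is C7, N4 and O8, with the tert-butyl group on the middle atom.

On the alkyne, `[CH:2]#[C:1]SC`, C1 and C2 are joined by a triple bond. C1 carries a methylsulfanyl group, attached through its sulfur. C2 carries one hydrogen. The two alkyne carbons therefore differ as drawn: one bears sulfur, the other hydrogen.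

Now the pairing, read off the labels. The methylene carbon C7 meets the hydrogen-bearing C2, and C7-C2 forms. The oxygen O8 meets the sulfur-bearing C1, and O8-C1 forms. Two bonds form in this step. C7-N4 drops to a single bond. C2-C1 drops from a triple bond to a double bond. At the saddle point the reacting atoms form a ring of five atoms.

The product, `CS[C:1]1=[CH:2][CH2:7][N:4](C(C)(C)C)[O:8]1`, has a new five-membered ring made of C1, C2, C7, N4 and O8, with a double bond between C1 and C2. C1 now bears the methylsulfanyl group and O8, C2 bears its hydrogen and C7, C7 keeps two hydrogens, N4 keeps the tert-butyl group, and N4 and O8 both stand uncharged.

B3LYP-D3(BJ)/def2-SVP for energies, geometries and harmonic frequencies alike, ideal gases at 298.15 K and 1 atm each; in this class two molecules meet at the saddle point, and barriers count from the separated molecules. A Gibbs free energy of activation adds to the electronic barrier the changes in zero-point energy, thermal enthalpy and, times minus the temperature, entropy. 5.3 kcal/mol in electronic energy, 18.6 kcal/mol in free energy: a correction of +13.3 kcal/mol. By itself the entropy term is +12.6 kcal/mol: two molecules that moved freely are one unit at the saddle point, and that motion is now vibration. 201 reactions of the class are counted: their median correction is +13.1 kcal/mol, and four of five run from +12.0 kcal/mol to +14.2 kcal/mol; here it lies inside that range. What to try on a further reaction of the class: add 13.1 kcal/mol, allow a margin of 1.1 kcal/mol; at least four cases in five stayed inside that. For this reaction the sum is 18.4 kcal/mol, the computed barrier 18.6 kcal/mol: a gap of 0.2 kcal/mol, inside the margin.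

How often such an estimate holds was counted on some computed cases of the class; for further cases it may hold less often.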